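Two bonds have to form in `CCC[C:7]#[N+:1][N-:6]C.C1C[C:3](=[O:5])C1>>CCC[C:7]1=[N:1][N:6](C)[C:3]2(CCC2)[O:5]1`: C7-O5 and N6-C3. As drawn, from left to right, this step is a 1,3-dipolar cycloaddition of a nitrile imine to a carbonyl group. Partner A is `CCC[C:7]#[N+:1][N-:6]C`, which bears N1, N6 and C7, and partner B is `[O:5]=[C:3]1CCC1`, which bears C3 and O5. In partner A, the chain of three atoms runs C7, N1, N6. N1 carries a formal positive charge, N6 carries a formal negative charge and a methyl group, and C7 carries a propyl chain. In partner B, C3 is the carbonyl carbon and a member of a four-membered ring, and O5 is its oxygen. The two ends of the chain meet the two atoms of the carbonyl group: C7 bonds to O5, and N6 bonds to C3. Nothing is drawn as breaking outright. O5-C3 drops to a single bond, and C7-N1, drawn triple on the left, is drawn double on the right. The drawn product holds a new five-membered ring, which shares one carbon with the four-membered ring.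

Which partner gives electrons to the other, how far has each new bond come at the saddle point, where between the two ends does that point lie, and how high is the climb to it?

Electrons come up for discussion here through the frontier orbitals, which offer two possible directions: the gap from the HOMO of partner A to the LUMO of partner B at B3LYP-D3(BJ)/def2-SVP, 4.9 eV, is smaller than the gap from the HOMO of partner B to the LUMO of partner A at B3LYP-D3(BJ)/def2-SVP, 6.5 eV. By bond order is meant the Wiberg bond order in the IAO basis, by charge the IAO charge, at B3LYP-D3(BJ)/def2-SVP. On that basis, partner A has given up 0.17 e of charge at the transition state, and partner B has taken up 0.17 e of charge at the transition state.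

Next comes the geometry of the saddle point, a structure with a single imaginary frequency of 330i cm-1. Here the reacting atoms form a ring of five atoms. The optimised structure has lengths of 2.11 Å for C7-O5 and 2.15 Å for N6-C3 at the transition state. The closed ring has C7-O5 measuring 1.37 Å at the product end of the path and N6-C3 measuring 1.47 Å.

How far has each new bond come? The bond order of C7-O5 at the transition state, 0.22, is smaller than that of N6-C3, 0.32. Counted against the full change along the path, C7-O5 has made 22% of its change in bond order at the transition state, and N6-C3 has made 33% of its change in bond order. The two forming bonds have made 27% of their change in bond order on average. The bonds already present in the partners stand at a C7-N1 bond order of 2.16, an O5-C3 bond order of 1.59 and an N1-N6 bond order of 1.32. The saddle point is early, and the path runs in one stage.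

How high is the climb to this point? Unless something else is named, an energy here is an electronic energy at ωB97M-V/def2-TZVP on geometries from B3LYP-D3(BJ)/def2-SVP in the gas phase and a barrier is counted from the complex of the two partners. For the climb, the calculation gives a barrier that comes to 11.2 kcal/mol in electronic energy above the complex of the two partners at ωB97M-V/def2-TZVP//B3LYP-D3(BJ)/def2-SVP in the gas phase. And where does the step end? The closed ring comes with a -48.9 kcal/mol reaction energy in electronic energy between the minima at the two ends of the path at ωB97M-V/def2-TZVP//B3LYP-D3(BJ)/def2-SVP in the gas phase.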